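In `C1CC1[C@@H:8]([C:1]#[CH:5])[O:7][CH:2]=[CH2:6]>>C1CC1[CH:8]=[C:1]=[CH:5][CH2:6][CH:2]=[O:7]` the bond C6-C5 has to be made and the bond O7-C8 has to be broken. The step drawn here, read from left to right, is a propargyl Claisen-type [3,3]-sigmatropic rearrangement to an allene.

What is the reactant? It is `[CH:5]#[C:1][C@@H:8]([O:7][CH:2]=[CH2:6])C1CC1`, an ether in which O7 links two different carbons. On one side stands C8, a stereocentre that bears one hydrogen, a cyclopropyl ring, O7 and the alkyne carbon C1. On the other side stands C2, a vinyl carbon that bears one hydrogen and is double-bonded to C6, the methylene end of the vinyl group. C1 is triple-bonded to C5, the terminal alkyne carbon, which bears one hydrogen.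

Which atoms meet in the new bond? The two chain ends, C5 and C6, are linked in the reactant through C1, C8, O7 and C2. The reacting atoms at the saddle point form a ring of six atoms: C5, C1, C8, O7, C2 and C6.

What becomes of the remaining bonds of that chain? Each of the four changes its order as drawn. C2-O7 rises to a double bond, and C6-C2 drops to a single bond. C8-C1 rises to a double bond, and C1-C5 drops from a triple bond to a double bond.

What is new in the product? It is `[O:7]=[CH:2][CH2:6][CH:5]=[C:1]=[CH:8]C1CC1`. C2 now bears the aldehyde oxygen O7 and one hydrogen. C8, C1 and C5 form the allene, with the cyclopropyl ring on C8. C6, a methylene group, links C5 to C2.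

The geometries come from B3LYP-D3(BJ)/def2-SVP; the barriers, electronic energies in the gas phase, count from the reactant at its lowest located minimum. From B3LYP-D3(BJ)/def2-SVP to B3LYP-D3(BJ)/def2-TZVP this step's barrier goes from 24.6 kcal/mol to 23.7 kcal/mol: by -0.9 kcal/mol. Of its class 112 steps are computed alike: for them that move has a median of -1.1 kcal/mol, and eight of ten lie between -1.8 kcal/mol and +0.3 kcal/mol: this step lies inside that span. Add the class's median to a barrier at B3LYP-D3(BJ)/def2-SVP: in eight of ten or more of these steps the sum lay within 1.4 kcal/mol of the barrier at B3LYP-D3(BJ)/def2-TZVP; on a next step of the class allow for as much. On this step itself 24.6 kcal/mol with the median added gives 23.5 kcal/mol, 0.2 kcal/mol from the 23.7 kcal/mol at B3LYP-D3(BJ)/def2-TZVP: within that allowance.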